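`C[c:9]1[n:1][n:5][cH:11][n:8][n:4]1.CS[C:10](C)=[CH2:6]>>CS[C@:10]1(C)[C@@H:11]2[N:5]=[N:1][C@@:9](C)([N:4]=[N:8]2)[CH2:6]1`

`C[c:9]1[n:1][n:5][cH:11][n:8][n:4]1.C[C:10](C)=[CH2:6]>>C[C@:9]12[N:1]=[N:5][C@H:11]([N:8]=[N:4]1)[C:10](C)(C)[CH2:6]2`

Taken from left to right as drawn, each of the two reactions is a Diels-Alder reaction of an azine with an alkene or allene.

Same in the methylthio member and the methyl member: the left-hand side holds one azine, a six-membered ring running C9, N1, N5, C11, N8, N4, with a methyl group on C9 and a hydrogen on C11. Its partner in each case is an alkene with a methylene end, C6, double-bonded to C10, and C10 carries a methyl group. The right-hand side of each is one bicyclic molecule: C9 and C11 are the bridgeheads, linked by three two-atom bridges, N1-N5, N4-N8 and C6-C10. Two bonds form: C9-C6 and C11-C10. The C6-C10 double bond drops to a single bond. N1-N5 and N4-N8 each rise to a double bond. C9-N1, C9-N4, N5-C11 and N8-C11, all ring bonds of the azine, each drop to a single bond. One group changes between the members: a methylthio group in the methylthio member, a methyl group in the methyl member. On the left-hand side it stands on the alkene carbon C10, an atom whose bonds change; on the right-hand side it stands on that same C10, now bonded to C11 and C6.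

Two reaction energies within 1.0 kcal/mol of each other are too close to call; otherwise the more negative one is named as the lower; the reaction energies compared are electronic ones, from the single level B3LYP-D3(BJ)/def2-SVP; either member's reaction energy is a difference between the separate, relaxed molecules of the two sides: right-hand side less left-hand side; structures are not part of the comparison: reactants and products are the gas-phase ones in both media.

The methylthio member has a reaction energy of -18.5 kcal/mol in the gas phase, the methyl member one of -21.1 kcal/mol; the difference comes to 2.6 kcal/mol, and the lower value belongs to the methyl member.

In a conductor-like polarizable continuum model of acetonitrile, -16.9 kcal/mol is computed as the reaction energy of the methylthio member, -20.5 kcal/mol as that of the methyl member: a difference of 3.6 kcal/mol, and the methyl member lies lower.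

Run the methyl member's reaction forwards and the methylthio member's backwards, on paper: the energy of that exchange is the methyl member's reaction energy less the methylthio member's.

The step from the gas phase to the conductor-like model of acetonitrile changes the reaction energy of the methylthio member by +1.6 kcal/mol and that of the methyl member by +0.6 kcal/mol; the difference between the two changes by 1.0 kcal/mol, from -2.6 kcal/mol to -3.6 kcal/mol.

For this class the count runs over 319 pairs, which draw on 277 reactions: the median sizes are 1.5 kcal/mol for the shift of a reaction energy and 0.7 kcal/mol for the change of a difference; in eight pairs out of ten the change stays at 1.3 kcal/mol or less; a lower member is named in the gas phase in 233 pairs; in the conductor-like model of acetonitrile that member stays lower in 207, gives way in none, and the call is too close in 26; the pairs counted for the class include this pair.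

If a further pair from the class is to be judged, take the difference in the conductor-like model of acetonitrile to be its value in the gas phase: within 1.3 kcal/mol of that value eight times out of ten; the ranking is kept in 207 of 233 ranked pairs; single reaction energies are shifted at least twice as much, 1.5 kcal/mol against 0.7 kcal/mol in the median; agreement between the two settings is counted; the accuracy of the continuum model is a separate matter.

This pair's own difference changes by 1.0 kcal/mol between the two settings, within the rule's 1.3 kcal/mol; the methyl member stays the lower member, in the gas phase and in the conductor-like model of acetonitrile.

How often such an estimate holds was counted on some computed cases of the class; for further cases it may hold less often.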